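I start from the drawing: `c1ccc(/C(=C2\C([C@@H]3N([C@H](OC3)C(C)(C)C)C2=O)=O)N(CCCCN)[C:3]([O:9][C:4]([CH3:7])(C)C)=[O:5])cc1>>[CH2:7]=[C:4](C)C.N12[C@H](OC[C@@H]1C(/C(=C(/N(CCCCN)[C:3]([OH:5])=[O:9])c1ccccc1)C2=O)=O)C(C)(C)C`. The forecaster pictured one concerted cyclic elimination. This is a loss of isobutene from a tert-butyl carbamate.

I read the labels myself. C3 is the carbamate carbon, bonded to O5, to O9 and to the nitrogen. C4 is the central carbon of the tert-butyl group and is bonded to O9. C7 is one of its three methyl carbons and carries H7. O5-H7 forms. C4-O9 breaks. C7-H7 breaks. In the products C4 and C7 share the double bond of isobutene, C3-O9 has become a double bond, C3-O5 has dropped to a single bond, and O5 carries the former H7.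

Now the reasoning, one step at a time. The forecaster expected the tertiary carbon C4 to stabilise positive charge. It reasoned that C4-O9 should stretch well before the hydrogen moved. The forecaster pictured an ion-pair-like transition state, with tert-butyl cation character and a carbamate-like anion. That negative charge should make O5 a good base. The methyl group of the developing cation should be acidified, and O5 should take H7 from it.

Then the substituent on nitrogen. The forecaster reasoned that conjugation of the vinyl group with two carbonyl groups would make the nitrogen a poorer donor to the carbamate carbonyl. That should slightly reduce the basicity of O5 and should improve the leaving group. The forecaster judged that charge separation would dominate, so the barrier should sit slightly below that of a simple alkyl carbamate. The forecaster assumed that this kind of elimination would need high temperatures. It reasoned that a purely electronic barrier would omit the zero-point loss of the transferring carbon-hydrogen stretch. That barrier should sit above the effective thermal value.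

At the transition state H7 should be in flight and roughly shared. C7-H7 should be stretched. O5-H7 should be the slightly longer of the two. The forecaster reasoned that a strongly cationic methyl group would give up its proton fairly readily. The transfer should be incomplete at that point.

Now I turn to the calculation. The origin of both geometries and energies is OrbMol v2 (a neural network potential). The potential was built to copy ωB97M-V/def2-TZVPD. A small network taught on like steps at the potential's target DFT level adjusted the electronic energies and left the geometries unchanged. Values are gas-phase electronic energy, counted from the path's first minimum.

Energy comes first. The whole step carries an energy of reaction of 11.4 kcal/mol from the first minimum to the last, where the products remain together as one complex. Next I want the height. The computation finds a barrier that comes to 38.3 kcal/mol. The blind guess of 37.0 kcal/mol for the barrier was 1.3 kcal/mol too low. The path was traced from a single starting conformer.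

Now the geometry. I ask about C4-O9. I set C4-O9 at 1.47 Å at the path's reactant end beside a C4-O9 separation of 2.28 Å in the transition state.

I want bond orders too. Wiberg bond orders come from GFN2-xTB. Around C4 I note C4-O9 with a bond order of 0.14 at the transition state and C4-C7 with a bond order of 1.38. Around C3 I note C3-O5 with a bond order of 1.39 and O9-C3 with a bond order of 1.51. For H7 I write down C7-H7 with a bond order of 0.55 and O5-H7 with a bond order of 0.26.

Lengths around H7 remain. For C7-H7 I set C7-H7 at 1.09 Å in the path's first minimum beside C7-H7 measuring 1.25 Å at the transition state. The forecast of 1.29 Å for C7-H7 lay 0.04 Å too long.

One bond is left. For O5-H7 I set O5-H7 at 0.98 Å at the path's end beside an O5-H7 separation of 1.43 Å at the saddle. The forecast of 1.34 Å for O5-H7 proved 0.09 Å too short. Zero-point energy is not part of the electronic energies, while a hydrogen moves in this step.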